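The forecaster could see the two drawn molecules, the list of bonds that change, and the level and medium of the calculation that was to come; it could see no energy, no length and no bond order. The reaction is `O[CH2:9][NH2:8].C[C:6]#[C:3]C>>[H]/[N:8]=[CH:9]\O.C/[CH:6]=[CH:3]\C`. As for the names, partner A is `[NH2:8][CH2:9]O`, which bears H9, H8, N8 and C9, and partner B is `C[C:6]#[C:3]C`, which bears C3 and C6. Read off the drawing, H9 leaves C9 and H8 leaves N8, and the two hydrogens end up on C3 and C6, the carbons of the triple bond. Two bonds break and two bonds form. The reacting atoms H9, C3, C6, H8, N8 and C9 make up a ring of six atoms at the transition state. The two products are `[H]/N=C\O` and `C/C=C\C`.

The forecaster reasoned that the hydroxyl and amino groups on C9 should weaken the C9-H9 bond and make H9 hydride-like, while H8 would leave N8 as a proton-like particle. It thought that the methyl groups of the alkyne would matter hardly at all. The forecaster judged that the step should release energy, because turning an alkyne into an alkene would pay well and the cost to the hydrogen-giving molecule was thought to be moderate. It reasoned that the barrier would nevertheless be considerable, since four heavy atoms would have to reorganise at once and since the push of a nitrogen-nitrogen unit would be missing. For the geometry, the forecaster expected C9-H9 to be the more stretched of the two breaking bonds, because it thought the hydride-like transfer would be the more advanced and the more difficult part. With both breaking bonds stretched and both new bonds partly made, the forecaster pictured a central transition state.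

The geometry of the saddle point comes before the energies. At carbon, the optimised path starts with C9-H9 at 1.11 Å at the reactant end of the path, and the saddle point has C9-H9 at 1.34 Å at the transition state. On this bond, the forecast of 1.40 Å for C9-H9 was 0.06 Å too long, which counts as a hit. At nitrogen the start is N8-H8 at 1.02 Å at the reactant end of the path, and the stretched bond appears as N8-H8 at 1.18 Å at the transition state. The forecast of 1.30 Å for N8-H8 was 0.12 Å too long, which counts as a hit. On the receiving side, H8-C6 at the transition state, 1.51 Å, is longer than H9-C3, 1.36 Å.

How far the bonds have come is a matter of bond orders; charges are IAO charges and bond orders are Wiberg bond orders in the IAO basis, at B3LYP-D3(BJ)/def2-SVP. For the carbon-bound hydrogen, C9-H9 has covered 48% of the way to its product bond order at the transition state, and H9-C3 has covered 47% of the way to its product bond order. For the nitrogen-bound hydrogen, N8-H8 has covered 35% of the way to its product bond order, and H8-C6 has covered 33% of the way to its product bond order. Over the whole ring, the four forming and breaking bonds have made 41% of their change in bond order on average. Regarding the place of the saddle point, the blind forecast that the transition state would be central holds: this is a central transition state.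

The height remains. The convention: barriers are counted from the separated molecules; unless something else is named they are given in electronic energy, in the gas phase, at M06-2X/def2-TZVP//B3LYP-D3(BJ)/def2-SVP. Splitting the climb into parts, the 38.8 kcal/mol of electronic energy to distort partner A, the 23.2 kcal/mol of electronic energy to distort partner B and the electronic interaction energy of -25.6 kcal/mol between them add up to the barrier of 36.4 kcal/mol in electronic energy above the separated molecules at B3LYP-D3(BJ)/def2-SVP in the gas phase. With a larger basis, the calculation finds a barrier in electronic energy above the separated molecules at ωB97M-V/def2-TZVP//B3LYP-D3(BJ)/def2-SVP in the gas phase that comes to 47.0 kcal/mol. The reference value is a barrier in electronic energy above the separated molecules at M06-2X/def2-TZVP//B3LYP-D3(BJ)/def2-SVP in the gas phase that comes to 47.7 kcal/mol. Against that value, the blind forecast of 38.0 kcal/mol for the barrier in electronic energy above the separated molecules at M06-2X/def2-TZVP//B3LYP-D3(BJ)/def2-SVP in the gas phase was 9.7 kcal/mol too low.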